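Read as drawn, `C1C[N+:8]([O-:9])=[CH:6]C1.COC[C:1]#[N:4]>>COC[C:1]1=[N:4][C@H:6]2CCC[N:8]2[O:9]1` has a methoxymethyl group on C1 of one partner, and the methylene groups of a five-membered ring on C6 and N8 of the other. The step drawn here, read from left to right, is a 1,3-dipolar cycloaddition of a nitrone to a nitrile.

The nitrone `[O-:9][N+:8]1=[CH:6]CCC1` is cyclic: its ring holds N8, C6 and three methylene groups, with one methylene bonded to C6, one bonded to N8 and the third linking those two. C6 carries one hydrogen and is joined to N8 by a double bond. N8 bears a formal positive charge, and O9, its one substituent outside the ring, bears a formal negative charge. The nitrile `COC[C:1]#[N:4]` is an open chain. N4 is its terminal atom, triply bonded to C1, and C1 is attached to a methylene group that carries the methoxy oxygen. No bond of the methoxymethyl group changes in this step.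

Two bonds form: C6-N4 joins the nitrone carbon to the terminal nitrogen of the nitrile, and O9-C1 joins the nitrone oxygen to the nitrile carbon. C6-N8 drops to a single bond. N4-C1, a triple bond in the nitrile, is a double bond in the product `COC[C:1]1=[N:4][C@H:6]2CCC[N:8]2[O:9]1`. That product has a new five-membered ring of C1, N4, C6, N8 and O9, which shares C6-N8 with the ring of the nitrone, and it carries no formal charges. C1 now bears O9 and the methoxymethyl group, O9 bridges C1 and N8, and C6, still bearing its hydrogen, is a stereocentre drawn in one configuration.

On geometries from B3LYP-D3(BJ)/def2-SVP throughout: electronic energies in the gas phase, with barriers from the separated molecules. This step's barrier reads 10.7 kcal/mol at M06-2X/def2-TZVP and 9.3 kcal/mol at ωB97M-V/def2-TZVP, a move by -1.4 kcal/mol. Of its class 49 steps are computed alike: for them that move has a median of -1.3 kcal/mol, and eight of ten lie between -1.9 kcal/mol and -0.8 kcal/mol: this step lies inside that span. For a next step of this class computed alike: add the class's median to the barrier at M06-2X/def2-TZVP and allow for 0.6 kcal/mol: in eight of ten or more of these steps the sum lay that near the barrier at ωB97M-V/def2-TZVP. This step's own sum, 9.4 kcal/mol, misses its barrier at ωB97M-V/def2-TZVP by 0.1 kcal/mol: within the allowance; with nothing added the two barriers lie 1.4 kcal/mol apart; this step is itself among the 49 steps counted.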